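`C/[C:9](O)=[C:8](\C)[C:6](=[O:5])[NH:1]C`

Two bonds have to change hands in this step: N1-C9 forms and N1-C6 breaks. The reactant is `CNC(=O)/C(C)=C(/C)O`, with labels `C/[C:9](O)=[C:8](\C)[C:6](=[O:5])[NH:1]C`. In it N1 carries a methyl group and a hydrogen and is bonded to the carbonyl carbon C6, which bears O5. C6 is joined to C8, and C8 is doubly bonded to C9, the carbon that holds the hydroxyl group and a methyl group. The product is `CNC(C)(O)C(C)=C=O`, with labels `C[C:9](O)([C:8](C)=[C:6]=[O:5])[NH:1]C`. There N1 stands on C9, beside the hydroxyl and the methyl group.

What else has to change as drawn? C9-C8 drops to a single bond. C6-C8 rises to a double bond. C6 then holds two double bonds in a row, one to C8 and one to O5. The methylamino group has moved along the chain from C6 to C9, with C8 between them.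

What does the saddle point look like? N1, C6, C8 and C9 form a ring of four atoms there, and O5 lies outside that ring. The saddle point and the minima on both sides of it were optimised at B3LYP-D3(BJ)/def2-SVP in the gas phase. Every other level named below is a single point on those structures.

Before any energy can be read, a sceptic asks what kind of energy it is and from where it is counted. The convention is this: what follows is electronic energy at B3LYP-D3(BJ)/def2-SVP in the gas phase wherever nothing else is named, with each barrier counted from the minimum at the reactant end of the path.

Now the open questions. How far does the barrier of this step depend on the level at which it is evaluated? What does the dispersion term alone contribute? What does each of the two levels with another basis set do to the number?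

The dispersion term is taken up at the start. In the calculation, at B3LYP-D3(BJ)/def2-SVP, in electronic energy, the D3(BJ) dispersion term moves the barrier, counted from the minimum at the reactant end of the path, by 0.6 kcal/mol, which counts as about the same.

Next comes the change of both functional and basis set. Going from B3LYP-D3(BJ)/def2-SVP to M06-2X/def2-TZVP//B3LYP-D3(BJ)/def2-SVP, in electronic energy in the gas phase, raises the barrier, counted from the minimum at the reactant end of the path, by 1.9 kcal/mol.

The remaining level is put to the same test. Going from B3LYP-D3(BJ)/def2-SVP to ωB97M-V/def2-TZVP//B3LYP-D3(BJ)/def2-SVP, in electronic energy in the gas phase, moves the barrier, counted from the minimum at the reactant end of the path, by 0.3 kcal/mol, which counts as about the same.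

With the shifts known, how high is the barrier itself in each case? Computed for this one saddle point, keeping the structures of the saddle point and of the minima on both sides as B3LYP-D3(BJ)/def2-SVP gave them, the barrier in electronic energy above the minimum at the reactant end of the path in the gas phase is 50.6 kcal/mol at B3LYP-D3(BJ)/def2-SVP, 51.3 kcal/mol at B3LYP/def2-SVP, 52.6 kcal/mol at M06-2X/def2-TZVP and 50.3 kcal/mol at ωB97M-V/def2-TZVP.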